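`C[O:4][CH:1]1[CH2:5][CH2:3][N:7]([CH2:6][CH2:2]1)C(c1cc2c(cc1)cc(OC1CCN(CC1)C(C)C)cc2)=O`

The naphthalene, the isopropyl-bearing piperidine and the ether oxygen between them stay the same on both sides of this step, as do the carbonyl on N7 and the methoxy group on C1. The whole molecule reads: `C[O:4][CH:1]1[CH2:5][CH2:3][N:7]([CH2:6][CH2:2]1)C(c1cc2c(cc1)cc(OC1CCN(CC1)C(C)C)cc2)=O` The carbonyl joins N7 to the naphthalene, and the ether oxygen links that naphthalene to the carbon opposite the nitrogen of the isopropyl-bearing ring. The methoxy group sits on C1, the ring atom opposite N7. The moving part is the chain C5-C3-N7-C6-C2-C1, which runs through every atom of the amide ring, with the bond C1-C5 joining its ends. No bond forms or breaks: this is a piperidine ring moving out of its chair. The two minima are a chair and a boat-like form. The geometries and energies rest on the neural network potential OrbMol v2. O4 on C1 is axial in the starting chair. The path starts from this chair, which need not be the lower one.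

The forecaster, seeing only the drawing and the motion, reasoned first that the naphthoyl carbonyl held N7 almost flat, which eased torsion around that atom and made this ring a little easier to distort than cyclohexane. It still judged that the ring had to pass a half-chair-like transition state with bonds almost eclipsed along C5-C3 or C6-C2 and around C1, and it placed that crest slightly below the cyclohexane-like value. It took the axial methoxy to be mildly strained against axial hydrogens across the ring, a small penalty given the small oxygen, and it reasoned that drift of O4 toward a pseudo-equatorial position would release part of that strain and trim both barrier and end energy. It considered the contacts of the amide plane with the hydrogens on the ring carbons beside N7 to change only a little during the motion. It treated the naphthalene and the isopropylpiperidine as spectators, apart from small dispersion effects. Finally it judged that the boat-like form kept some eclipsing and lay above the start, by a little less than in a plain carbocycle, thanks to the flat nitrogen and the axial start.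

Counting starts at the starting form, with gas-phase electronic energy. The calculated path passes through a saddle point 9.9 kcal/mol above the start. The barrier belongs to one starting conformer. On the barrier the forecaster named 10.0 kcal/mol, which is 0.1 kcal/mol too high. Two readings of the ring follow the motion along the path. The total pucker of the ring reads 0.56 Å at the saddle point, against 0.57 Å in the chair and 0.74 Å in the boat-like form. The total of the bond angles around N7 goes from about 355° in the chair to 358° at the saddle and to about 360° in the boat-like form. The end of the step gives the second energy. Counted from the start, the final form is 5.3 kcal/mol higher, which leaves a barrier of 4.6 kcal/mol for the way back. The guess for the end minus the start, 4.0 kcal/mol, came out 1.3 kcal/mol too low. The potential approximates ωB97M-V with def2-TZVPD. The energies above carry that approximation with them. This is the first leg of a ring inversion; the way on to the other chair was not computed.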